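Start with what you can read off the drawing, and here is the whole reaction: `[CH:7]#[CH:2].Brc1ccc(O[BH:9]Oc2ccc(Br)cc2)cc1>>Brc1ccc(O[B:9](Oc2ccc(Br)cc2)[CH:7]=[CH2:2])cc1`. Look at the atoms that react. B9 carries H9 and two oxygen atoms, and each oxygen leads on to a benzene ring that bears a bromine. C7 and C2 each carry one hydrogen and are joined to each other, drawn triple on the left and double on the right. Which bonds change? C7-B9 and C2-H9 form, and B9-H9 breaks. As drawn, from left to right, this step is a hydroboration of an alkyne by a free monomeric borane, boron and hydrogen adding to one side over four centres.

So what do you want to know about this step? How high is the barrier? From where do you count it? And does the number stay put when you change the level? Let us take these in turn.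

Unless something else is named, an energy here is an electronic energy at ωB97M-V/def2-TZVP on geometries from B3LYP-D3(BJ)/def2-SVP in the gas phase, and a barrier is counted from the separated molecules. For this saddle point the calculation finds a 24.7 kcal/mol barrier in electronic energy above the separated molecules at ωB97M-V/def2-TZVP//B3LYP-D3(BJ)/def2-SVP in the gas phase. Now, the two partners can also meet and form a complex, and that minimum is a second place to start. Begin there and you get a 28.3 kcal/mol barrier in electronic energy above the complex of the two partners at ωB97M-V/def2-TZVP//B3LYP-D3(BJ)/def2-SVP in the gas phase. How far apart do the two zeros lie on the geometries' own level? Counted from the complex of the two partners the barrier in electronic energy at B3LYP-D3(BJ)/def2-SVP in the gas phase is 5.1 kcal/mol higher than counted from the separated molecules. Keep basis-set superposition in mind: with a double-zeta basis, partners that sit close use each other's basis functions, so the complex and the saddle point both come out a few kcal/mol too low relative to the separated molecules.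

Now keep the geometries and change the level. What does each one give? With the saddle point and the minima on both sides kept as optimised at B3LYP-D3(BJ)/def2-SVP, the barrier in electronic energy above the separated molecules in the gas phase comes to 21.8 kcal/mol at B3LYP-D3(BJ)/def2-SVP, 29.1 kcal/mol at B3LYP/6-31G(d), 22.9 kcal/mol at B3LYP-D3(BJ)/6-31G(d), 25.3 kcal/mol at M06-2X/def2-TZVP and 24.7 kcal/mol at ωB97M-V/def2-TZVP. Next, set the others against the level of the geometries, one at a time. Going from B3LYP-D3(BJ)/def2-SVP to B3LYP/6-31G(d)//B3LYP-D3(BJ)/def2-SVP, in electronic energy in the gas phase, raises the barrier, counted from the separated molecules, by 7.3 kcal/mol. For the second pair, going from B3LYP-D3(BJ)/def2-SVP to B3LYP-D3(BJ)/6-31G(d)//B3LYP-D3(BJ)/def2-SVP, in electronic energy in the gas phase, raises the barrier, counted from the separated molecules, by 1.1 kcal/mol. And for the third, going from B3LYP-D3(BJ)/def2-SVP to M06-2X/def2-TZVP//B3LYP-D3(BJ)/def2-SVP, in electronic energy in the gas phase, raises the barrier, counted from the separated molecules, by 3.5 kcal/mol.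

Where does the step lead? The step has a reaction energy of -47.1 kcal/mol in electronic energy between the minima at the two ends of the path at ωB97M-V/def2-TZVP//B3LYP-D3(BJ)/def2-SVP in the gas phase. You also find a reaction energy of -50.1 kcal/mol in electronic energy between the minima at the two ends of the path at B3LYP-D3(BJ)/def2-SVP in the gas phase.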